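In `O=C(C(F)(F)F)[CH2:9]/[CH:8]=[CH:5]\[CH:3]=[CH2:2]>>O=C(C(F)(F)F)/[CH:9]=[CH:8]/[CH:5]=[CH:3]\[CH3:2]` the bond H9-C2 has to be made and the bond H9-C9 has to be broken. As drawn, from left to right, this step is a [1,5]-sigmatropic hydrogen shift. The reactant is an open-chain trifluoromethyl ketone with a conjugated diene in its chain. Its carbonyl carbon bears the oxygen, the trifluoromethyl group and the methylene carbon C9. C9 carries two hydrogens, H9 among them, and is joined to C8 by a single bond. C8 and C5 share a double bond, drawn cis, with C9 and C3 on the same side of it. C5 is joined by a single bond to C3, and C3 shares a double bond with the terminal methylene carbon C2, which bears two hydrogens. C8, C5 and C3 each bear one hydrogen. The carbon chain that takes part in the bond changes runs C9, C8, C5, C3, C2, and H9 passes from one end of it to the other. The carbonyl carbon, its oxygen and the trifluoromethyl group stand beside that chain and keep all their bonds. Along the chain, C8-C5 drops to a single bond and C3-C2 drops to a single bond, while C9-C8 rises to a double bond and C5-C3 rises to a double bond. The product is a conjugated dienone: C2 is now a methyl carbon with three hydrogens, C9 bears one hydrogen, the new C9-C8 double bond is drawn trans and the new C5-C3 double bond is drawn cis. Geometries from B3LYP-D3(BJ)/def2-SVP; on them electronic energies in the gas phase, barriers from the reactant at its lowest located minimum. This step's barrier is 29.7 kcal/mol at B3LYP-D3(BJ)/def2-SVP and 33.7 kcal/mol at ωB97M-V/def2-TZVP: it moves by +4.0 kcal/mol. Its class, 502 steps computed alike, has a median of +3.3 kcal/mol for that change, with eight of ten from +0.8 kcal/mol to +4.5 kcal/mol: this step lies inside that span. Add the class's median to a barrier at B3LYP-D3(BJ)/def2-SVP: in eight of ten or more of these steps the sum lay within 2.5 kcal/mol of the barrier at ωB97M-V/def2-TZVP; on a next step of the class allow for as much. This step's own sum, 33.0 kcal/mol, misses its barrier at ωB97M-V/def2-TZVP by 0.7 kcal/mol: within the allowance.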